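`CC(=O)/[CH:4]=[CH:5]/[CH2:8][SiH2:3]C>>CC(=O)[C@@H:4]([SiH2:3]C)[CH:5]=[CH2:8]`

`C[SiH2:3][CH2:8]/[CH:5]=[CH:4]/c1ccc(F)cc1>>C[SiH2:3][C@H:4](c1ccc(F)cc1)[CH:5]=[CH2:8]`

The two reactions drawn here belong to one class: read from left to right, each is a 1,3-silyl shift of an allylsilane.

One group separates the two structures: the acetyl member has an acetyl group on C4, and the 4-fluorophenyl member has a 4-fluorophenyl group there. Everything else in the two starting materials is identical. In each, the silicon Si3 bears one methyl group and two hydrogens and sits on the methylene carbon C8. C8 is joined to C5, which is double-bonded to C4. In the acetyl member, C4 is bonded to the carbonyl carbon of a methyl ketone. In the 4-fluorophenyl member, it is bonded to a benzene ring with fluorine at the position opposite that bond.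

Both reactions take the silicon from one end of the three-carbon chain to the other: Si3-C8 breaks and Si3-C4 forms. C8-C5 rises to a double bond, and C5-C4 drops to a single bond. The changed group sits directly on C4, an atom that gains a bond, the one that receives the silicon. In each product, C4 carries a hydrogen, the silyl group, a vinyl group made of C5 and C8, and the acetyl or 4-fluorophenyl group.

The barriers are given in electronic energy, all of them at B3LYP-D3(BJ)/def2-SVP; the zero of both barriers is the reactant at its lowest located minimum; two barriers that lie 1.0 kcal/mol or less apart count as too close to call; the energies in both media rest on the geometries optimised in the gas phase.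

For the acetyl member the barrier in the gas phase is 42.2 kcal/mol, for the 4-fluorophenyl member it is 47.9 kcal/mol: the two lie 5.7 kcal/mol apart, and the acetyl member has the lower barrier.

The barriers in a conductor-like polarizable continuum model of acetonitrile are 41.3 kcal/mol for the acetyl member and 46.8 kcal/mol for the 4-fluorophenyl member: the acetyl member has the lower barrier, by 5.5 kcal/mol.

The barriers move by -0.9 kcal/mol for the acetyl member and by -1.1 kcal/mol for the 4-fluorophenyl member between the gas phase and the conductor-like model of acetonitrile: the gap (the 4-fluorophenyl member's barrier less the acetyl member's) goes from +5.7 kcal/mol to +5.5 kcal/mol and so moves by 0.2 kcal/mol.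

Over 257 counted pairs, made of 198 reactions of this class, a gap moves by 0.3 kcal/mol in the median where a barrier moves by 1.1 kcal/mol (sizes alone), and by 0.9 kcal/mol or less in eight pairs of ten; the order that is called in the gas phase, in 166 pairs, stands in the conductor-like model of acetonitrile in 160, is turned round in none and is too close to call in 6; this pair is one of those counted.

Should a further pair of this class come up, what the gap is in the gas phase serves as the estimate in the conductor-like model of acetonitrile, and eight of ten stay within 0.9 kcal/mol of that; a single barrier is another matter: its median move, 1.1 kcal/mol, is at least twice the gap's, 0.3 kcal/mol; the 0.9 kcal/mol comes from the spread of the gaps' moves and says nothing of the error of the continuum model.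

For this pair the gap's move is 0.2 kcal/mol: within the 0.9 kcal/mol that covers eight cases of ten; and the order stands: the lower barrier is the acetyl member's in the gas phase and in the conductor-like model of acetonitrile.

How often such an estimate holds was counted on some computed cases of the class; for further cases it may hold less often.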